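Start with the drawing: `c1ccc(-[c:13]2[cH:4][cH:12][c:10]([O:8][CH2:9][CH:11]=[CH2:1])[cH:5][cH:7]2)cc1`. O8 sits on ring carbon C10 and carries the allyl chain, with C9 as the methylene on oxygen, C11 as the middle carbon and C1 as the terminal methylene end. Next to C10 stands C12, a ring carbon with one hydrogen and no substituent. C13, para to C10, carries the phenyl group, with C4 between it and C12.

The reaction as drawn is `c1ccc(-[c:13]2[cH:4][cH:12][c:10]([O:8][CH2:9][CH:11]=[CH2:1])[cH:5][cH:7]2)cc1>>c1ccc([C:13]2=[CH:4][C@@H:12]([CH2:1][CH:11]=[CH2:9])[C:10](=[O:8])[CH:5]=[CH:7]2)cc1`. C12-C1 forms and O8-C9 breaks. C10-O8 rises to a double bond, C9-C11 rises to a double bond, and C11-C1 drops to a single bond. In the ring, C12-C10 and C12-C4 drop to single bonds, and C4-C13 gains double-bond character. The allyl chain now hangs on C12 through C1, with C9 as its terminal methylene, and the product is the ring ketone `C=CC[C@@H]1C=C(c2ccccc2)C=CC1=O`.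

So where is the fork? Both paths make and break those bonds and arrive at that product. They go by two names, chair and boat. Six atoms form the ring at the transition state: O8, C9, C11, C1, C12 and C10. On the chair path they lie roughly as in the chair form of cyclohexane, on the boat path roughly as in its boat form.

What could one say from the structures alone? The forecaster reasoned that the phenyl group on C13 was too remote to tell the two paths apart. The forecaster concluded that the difference had to come from the six-atom array. The forecaster pictured eclipsing between the hydrogen on C11 and the ring in the boat, and it pictured the chair as free of such eclipsing. The forecaster argued that the rigid planar ring would stop the chair from relaxing, and it judged that this would shrink the gap between the paths. The forecaster expected that the chair path would have the lower barrier.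

Barriers now. The level is ωB97M-V/def2-TZVP//B3LYP-D3(BJ)/def2-SVP in the gas phase, the energies are given in electronic energy and a barrier is counted from the reactant at its lowest located minimum, unless something else is named. The blind forecast that the chair path would have the lower barrier holds: the barrier in electronic energy above the reactant at its lowest located minimum at ωB97M-V/def2-TZVP//B3LYP-D3(BJ)/def2-SVP in the gas phase on the chair path, 40.5 kcal/mol, is lower than that on the boat path, 45.3 kcal/mol. As for the size of the gap, the blind forecast of 3.0 kcal/mol for the gap by which the chair path would lie below the other, both barriers taken in electronic energy above the reactant at its lowest located minimum at ωB97M-V/def2-TZVP//B3LYP-D3(BJ)/def2-SVP in the gas phase, came out 1.8 kcal/mol too small, which counts as a hit. Stated plainly for the pair, the barrier in electronic energy above the reactant at its lowest located minimum at ωB97M-V/def2-TZVP//B3LYP-D3(BJ)/def2-SVP in the gas phase of the boat path lies 4.8 kcal/mol above that of the chair path, and the chair path is favoured over the boat path, of the paths computed.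

Now the saddle points, one path at a time. The charges are IAO charges and the bond orders are of Wiberg's kind, in the IAO basis, at B3LYP-D3(BJ)/def2-SVP. The chair path has 2.21 Å for C12-C1 and 2.14 Å for O8-C9 at the chair transition state. At the chair transition state, O8-C9 is further along than C12-C1. The boat path has 2.28 Å for C12-C1 and 2.23 Å for O8-C9 at the boat transition state. O8-C9 is further along than C12-C1 at the boat transition state. Where do the two saddle points sit along the path? The transition state is central in both paths.

Next, the pair bond by bond. For the breaking bond, O8-C9 at the boat transition state, 2.23 Å, is longer than that bond at the chair transition state, 2.14 Å. For the forming bond, C12-C1 at the chair transition state, 2.21 Å, is shorter than that bond at the boat transition state, 2.28 Å. Charges on the reacting atoms come next: the two paths are about the same in the charge on C12, the charge on O8, the charge on C9 and the charge on C1, all at the transition state. The end point is shared by both paths: the reaction energy in electronic energy between the reactant and the product, each at its lowest located minimum at ωB97M-V/def2-TZVP//B3LYP-D3(BJ)/def2-SVP in the gas phase on the chair path, 9.4 kcal/mol, and that on the boat path, 9.4 kcal/mol, are about the same. The energies from the geometry optimisation give a second pair of barriers: the barrier in electronic energy above the reactant at its lowest located minimum at B3LYP-D3(BJ)/def2-SVP in the gas phase on the chair path, 34.5 kcal/mol, is lower than that on the boat path, 37.9 kcal/mol.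

Does the barrier go along with the C12-C1 distance at the transition state?

In this pair the lower barrier in electronic energy above the reactant at its lowest located minimum at ωB97M-V/def2-TZVP//B3LYP-D3(BJ)/def2-SVP in the gas phase goes with the shorter C12-C1 distance at the transition state.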